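Look at the drawing and ask which groups sit on or next to the reacting atoms: `C[CH:7]=[CH2:1].N[C:3](=O)[CH2:6]C(=O)O>>C[CH:7]([C:3](N)=O)[CH2:1][CH2:6]C(=O)O`. The steps of one class all share one pattern of changing bonds between the same elements; in this step two carbon-carbon bonds form, a carbon-carbon bond breaks and a carbon-carbon double bond becomes a single bond; the members are steps that start from two molecules, taken from a public data set and computed anew. Of a structure only the changing bonds, and which of them have an atom in common, decide on membership; 10 non-hydrogen atoms is the largest member's size. What are the two molecules? The one on the left is propene, with its double bond between C7 and C1. C7 carries a methyl group and one hydrogen, and C1 is the methylene end of the alkene, with two hydrogens. The other molecule holds an amide group and a carboxylic acid group. C3 is the carbon of the amide group, bonded to its oxygen and its amino group, and C6 is the methylene carbon that stands between C3 and the carboxylic acid group. So the reacting atoms are two neighbouring alkene carbons and two neighbouring carbons of the second molecule. Which bonds change? C6-C3 breaks. C7-C3 forms, and C6-C1 forms. C7-C1 drops to a single bond. What shape do you get at the saddle point? There, C7, C3, C6 and C1 form a ring of four atoms. And what is new in the product? It is one open chain, and C7 now bears the amide group beside its methyl group and its hydrogen. C1 has become a methylene carbon bonded to C7 and C6, and C6 bears C1 where it bore C3. Three carbons, C7, C1 and C6, now stand between the amide carbon and the acid carbon. The two barriers are taken from the separated molecules; one level serves throughout, B3LYP-D3(BJ)/def2-SVP in the gas phase, for geometries and harmonic frequencies too; in this class two molecules meet at the saddle point. At absolute zero the vibrations still hold energy, the zero-point energy; its change up to the saddle point corrects the electronic barrier. A correction of -0.6 kcal/mol leads from this step's barrier of 78.0 kcal/mol in electronic energy to 77.4 kcal/mol with zero-point energy. +0.9 kcal/mol is the median correction over 186 of the class's steps, and +0.1 kcal/mol to +1.5 kcal/mol holds four in five of them; the step told here lies under that range. Adding 0.9 kcal/mol to the electronic barrier of each of these steps gave the one with zero-point energy to within 0.8 kcal/mol in at least four cases in five: the margin to keep. Here: 78.9 kcal/mol by the sum, 77.4 kcal/mol by the calculation: 1.5 kcal/mol apart, outside the margin. B3LYP-D3(BJ)/def2-SVP puts this step's electronic barrier too low: on the same geometries ωB97M-V/def2-TZVP gives 86.0 kcal/mol.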